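The reactant `CN(C)[C:9](=[CH2:6])[O:1][CH2:4]/[CH:3]=[CH:2]/C#N` carries a dimethylamino group on C9, which is doubly bonded to the methylene carbon C6 and singly bonded to O1. O1 is joined through the methylene carbon C4 to the alkene carbons C3 and C2, and C2 bears a cyano group. On the way to `CN(C)[C:9]([CH2:6][C@@H:2](C#N)[CH:3]=[CH2:4])=[O:1]`, C6-C2 forms and O1-C4 breaks. C9-O1 rises to a double bond, as does C4-C3. C6-C9 drops to a single bond, and so does C3-C2. The reacting atoms form a ring of six atoms at the transition state, and its shape is a chair.

The forecaster reasoned that the dimethylamino group should make C6 electron rich and, mistakenly, that the cyano group should make C2 the electron-poor end of its alkene, which is in fact the far carbon, C3. It reasoned that this supposed pairing would polarise the transition state and bring the barrier below that of an unsubstituted allyl vinyl ether. The forecaster thought that taking the cyano group out of conjugation with the alkene would give back a small part of this advantage. For the reaction energy, the forecaster argued that the new amide carbonyl should supply a strong driving force, and it expected the lost conjugation to reduce that force only mildly.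

How high is the climb? On the convention, what follows is electronic energy at ωB97M-V/def2-TZVP on geometries from B3LYP-D3(BJ)/def2-SVP in the gas phase wherever nothing else is named, with each barrier counted from the reactant at its lowest located minimum. The saddle point stands at a barrier in electronic energy above the reactant at its lowest located minimum at ωB97M-V/def2-TZVP//B3LYP-D3(BJ)/def2-SVP in the gas phase that comes to 26.7 kcal/mol. The blind forecast of 22.0 kcal/mol for the barrier in electronic energy above the reactant at its lowest located minimum at ωB97M-V/def2-TZVP//B3LYP-D3(BJ)/def2-SVP in the gas phase came out 4.7 kcal/mol too low. Between the two sides of the step lies a reaction energy in electronic energy between the separate, relaxed molecules of the two sides at ωB97M-V/def2-TZVP//B3LYP-D3(BJ)/def2-SVP in the gas phase that comes to -31.8 kcal/mol. For this second quantity, the blind forecast of -20.0 kcal/mol for the reaction energy in electronic energy between the separate, relaxed molecules of the two sides at ωB97M-V/def2-TZVP//B3LYP-D3(BJ)/def2-SVP in the gas phase came out 11.8 kcal/mol too high.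

The same saddle point carries other numbers at other levels: on the geometries optimised at B3LYP-D3(BJ)/def2-SVP, the saddle point's and those of the minima on both sides, the barrier in electronic energy above the reactant at its lowest located minimum in the gas phase comes to 21.0 kcal/mol at B3LYP-D3(BJ)/def2-SVP, 26.2 kcal/mol at M06-2X/6-31G(d), 25.7 kcal/mol at ωB97X-D/6-311+G(d,p) and 26.7 kcal/mol at ωB97M-V/def2-TZVP. Against the level of the geometry itself, in electronic energy in the gas phase, the change from B3LYP-D3(BJ)/def2-SVP to M06-2X/6-31G(d)//B3LYP-D3(BJ)/def2-SVP raises the barrier, counted from the reactant at its lowest located minimum, by 5.2 kcal/mol. Likewise, in electronic energy in the gas phase, the change from B3LYP-D3(BJ)/def2-SVP to ωB97X-D/6-311+G(d,p)//B3LYP-D3(BJ)/def2-SVP raises the barrier, counted from the reactant at its lowest located minimum, by 4.7 kcal/mol. The medium comes next. For the polar solvent, going from the gas phase to the SMD (solvation model based on density) continuum model of acetonitrile at B3LYP-D3(BJ)/def2-SVP, in electronic energy, moves the barrier, counted from the reactant at its lowest located minimum, by 0.3 kcal/mol, which counts as about the same. For the other solvent, going from the gas phase to the SMD (solvation model based on density) continuum model of toluene at B3LYP-D3(BJ)/def2-SVP, in electronic energy, moves the barrier, counted from the reactant at its lowest located minimum, by 0.0 kcal/mol, which counts as about the same.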